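`c1(Sc2nc3[nH]c(CC)c(c3c(n2)N2CC[C@@H](N)C2)Cl)c[n:7]c2ccc[n+]([O-])c2c1.[CH3:5][Br:6]`

Two bonds matter in this step, N7-C5 and C5-Br6, and you can read both off the reaction as drawn: `c1(Sc2nc3[nH]c(CC)c(c3c(n2)N2CC[C@@H](N)C2)Cl)c[n:7]c2ccc[n+]([O-])c2c1.[CH3:5][Br:6]>>C1CN(C[C@@H]1N)c1nc(Sc2c[n+:7](c3c([n+](ccc3)[O-])c2)[CH3:5])nc2[nH]c(CC)c(c21)Cl.[Br-:6]`. N7-C5 forms and C5-Br6 breaks. What do you see on the two sides? In the reactants N7 is a ring nitrogen with no methyl group on it, and C5 is bonded to Br6; in the products N7 carries C5 and a formal positive charge, and Br6 stands alone as bromide. The other ring nitrogen of that bicycle keeps its oxygen on both sides.

The change drawn is an SN2 attack on an alkyl halide by the ring nitrogen of a pyridine-type ring.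

So how high is the barrier of this step? Is it one number, or several? Which kind of energy do you quote, and counted from what?

For our saddle point, barriers count from the separated molecules, in gas-phase electronic energy, save where noted. The neural network potential OrbMol v2 yielded both energies and geometries. The step then carries a 22.4 kcal/mol barrier in electronic energy above the separate molecules. The path was traced from a single starting conformer.

Now leave the bare electronic energy: what does the move to free energy do? On the scale of free energy (1 atm, 298 K, low modes after Grimme), the barrier counted from the separate molecules stands 14.2 kcal/mol above its value in electronic energy. For the same saddle point you then quote a 36.6 kcal/mol barrier in free energy above the separate molecules. And what are low modes after Grimme? Each vibration's entropy is placed between that of a harmonic oscillator and that of a free rotor, the softer the vibration the closer to the rotor, while zero-point energy and enthalpy stay harmonic.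

Now the other question: counted from what? Up to here the count has used the separated molecules. You can also take the two partners lying together as one unit, and that minimum is a zero of its own. For the saddle point, that choice brings a 29.1 kcal/mol barrier in electronic energy above the complex of the two partners. From the two partners' complex the electronic barrier is 6.7 kcal/mol higher than from the separate molecules. In free energy, the same choice brings a 31.1 kcal/mol barrier in free energy above the partners' complex. The potential imitates ωB97M-V with def2-TZVPD.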